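Start with what is on the page before worrying about any energy. The starting material is `O=[S@@:7]1[CH2:4][C:2](c2cccc(Cl)c2)=[CH:5][CH2:8][O:6]1`, a six-membered ring built from S7, C4, C2, C5, C8 and O6. Sulfur carries one doubly bonded oxygen outside the ring and has two ring neighbours, the methylene carbon C4 and the ring oxygen O6. C2 is next to that methylene carbon, carries the chlorophenyl group and has a double bond to C5. C8 is the second methylene carbon, and it joins C5 to O6. The chlorine is on the aryl ring and belongs to none of the bonds that change.

The drawn reaction is `O=[S@@:7]1[CH2:4][C:2](c2cccc(Cl)c2)=[CH:5][CH2:8][O:6]1>>O=[S:7]=[O:6].Clc1cccc([C:2](=[CH2:4])[CH:5]=[CH2:8])c1`. Two bonds must break, C4-S7 and C8-O6, and that cuts the ring into two molecules: sulfur dioxide and a diene with the aryl group on C2. On paper the electrons shift around the ring. C4-C2 rises to a double bond, C5-C8 rises to a double bond, C2-C5 drops to a single bond and O6-S7 rises to a double bond.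

The fork here lies in the name of the path and in neither the bonds nor the products. The exo path is drawn from `O=[S@@]1CC(c2cccc(Cl)c2)=CCO1` and the endo path from `O=[S@]1CC(c2cccc(Cl)c2)=CCO1`, which differ only in the sense drawn at sulfur. These are mirror images, and either enantiomer can take either path. In each path the reacting atoms form a ring of six atoms at the transition state.

From the structures one would expect the choice to turn on the oxygen outside the ring and the forming diene. The forecaster pictured that oxygen lying over the diene on the endo path, and it reasoned that its lone pairs should engage the pi system weakly. It reasoned that the dipole of the leaving sulfur dioxide would be better aligned with the partly broken C8-O6 bond on that path. The forecaster expected that this contact would be lost on the exo path. The forecaster expected that the endo path would have the lower barrier, and it guessed a figure for the gap.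

Energies are given in electronic energy at ωB97M-V/def2-TZVP//B3LYP-D3(BJ)/def2-SVP in the gas phase, unless something else is named, and a barrier is counted from the reactant at its lowest located minimum.

Now the two barriers. The blind forecast that the endo path would have the lower barrier holds: the barrier in electronic energy above the reactant at its lowest located minimum at ωB97M-V/def2-TZVP//B3LYP-D3(BJ)/def2-SVP in the gas phase on the endo path, 23.4 kcal/mol, is lower than that on the exo path, 25.6 kcal/mol.

Set side by side, the barrier in electronic energy above the reactant at its lowest located minimum at ωB97M-V/def2-TZVP//B3LYP-D3(BJ)/def2-SVP in the gas phase of the endo path lies 2.2 kcal/mol below that of the exo path. The endo path is favoured over the exo path, of the paths computed. The blind forecast of 1.5 kcal/mol for the gap by which the endo path would lie below the other, both barriers taken in electronic energy above the reactant at its lowest located minimum at ωB97M-V/def2-TZVP//B3LYP-D3(BJ)/def2-SVP in the gas phase, came out 0.7 kcal/mol too small, which counts as a hit.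

Both paths end in the same two molecules, sulfur dioxide and the diene. For the overall energy change, the reaction energy in electronic energy between the separate, relaxed molecules of the two sides at ωB97M-V/def2-TZVP//B3LYP-D3(BJ)/def2-SVP in the gas phase on the exo path, 10.0 kcal/mol, and that on the endo path, 10.0 kcal/mol, are about the same.

Next comes the question a chemist would ask of the transition states: how far has each path travelled when it gets there? Bond orders are Wiberg bond orders in the IAO basis, at B3LYP-D3(BJ)/def2-SVP. The transition state is central in both paths. Looking at the two breaking bonds in each structure, the two paths are about the same in the mean share of their change in bond order that the two breaking bonds have made, the share of its change in bond order that C4-S7 has made, the share of its change in bond order that C8-O6 has made and the synchronicity, all at the transition state.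

Finally, the barrier in electronic energy above the reactant at its lowest located minimum at B3LYP-D3(BJ)/def2-SVP in the gas phase on the exo path, 21.0 kcal/mol, is higher than that on the endo path, 19.0 kcal/mol.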